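I start with what is drawn. One molecule is `Fc1cccc([C:7]([CH:1]=[C:10]=[O:4])=[O:3])c1`. C7 carries the fluorinated benzene ring and the carbonyl oxygen O3. C7 is joined to C1, a carbon with one hydrogen. C1 is joined to C10, the ketene carbon, and C10 carries O4. The other molecule is `C[C:6]#[CH:8]`. C6 carries the methyl group. C8 carries only a hydrogen. So the alkyne has two different ends.

O3 and C10 are the two atoms that have to reach the alkyne. Each must bond to one alkyne carbon, and that is the fork. In one pairing, C8 goes to O3 and C6 goes to C10: `Fc1cccc([C:7]([CH:1]=[C:10]=[O:4])=[O:3])c1.C[C:6]#[CH:8]>>C[c:6]1[c:10](=[O:4])[cH:1][c:7](-c2cccc(F)c2)[o:3][cH:8]1`. O3-C8 and C10-C6 form. I call this the substituted carbon at ketene carbon path. In the other pairing, C6 goes to O3 and C8 goes to C10: `Fc1cccc([C:7]([CH:1]=[C:10]=[O:4])=[O:3])c1.C[C:6]#[CH:8]>>C[c:6]1[o:3][c:7](-c2cccc(F)c2)[cH:1][c:10](=[O:4])[cH:8]1`. O3-C6 and C10-C8 form. I call this the substituted carbon at acyl oxygen path. Either product as drawn holds a six-membered ring with one oxygen in it. The methyl group ends up beside the ring carbonyl in one product and beside the ring oxygen in the other.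

What would the structures lead one to expect? The forecaster reasoned that O3 would be the nucleophilic end and C10 the strongly electrophilic end. It reasoned that the filled pi system of the alkyne would feed an empty orbital concentrated on C10. The methyl group on C6 should push density toward C8. C6 should also be the alkyne carbon best able to carry positive charge. The forecaster argued that C8 should attack C10 and that C6 should then close to O3. The rival orientation should join C10 to the less nucleophilic C6 and should leave positive character on the unsubstituted carbon. The forecaster expected that the substituted carbon at acyl oxygen path would have the lower barrier. The forecaster also guessed how wide the gap would be.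

Energies are given in electronic energy at ωB97M-V/def2-TZVP//B3LYP-D3(BJ)/def2-SVP in the gas phase, unless something else is named, and a barrier is counted from the separated molecules. The blind forecast that the substituted carbon at acyl oxygen path would have the lower barrier holds: the barrier in electronic energy above the separated molecules at ωB97M-V/def2-TZVP//B3LYP-D3(BJ)/def2-SVP in the gas phase on the substituted carbon at acyl oxygen path, 19.4 kcal/mol, is lower than that on the substituted carbon at ketene carbon path, 24.6 kcal/mol. On the width of the gap, the blind forecast of 4.0 kcal/mol for the gap by which the substituted carbon at acyl oxygen path would lie below the other, both barriers taken in electronic energy above the separated molecules at ωB97M-V/def2-TZVP//B3LYP-D3(BJ)/def2-SVP in the gas phase, came out 1.2 kcal/mol too small, which counts as a hit.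

Now I follow each path to its transition state. Bond orders are Wiberg bond orders in the IAO basis and charges are IAO charges, at B3LYP-D3(BJ)/def2-SVP. The transition state is early in both paths. I take the substituted carbon at ketene carbon path: O3-C8 stands at 17% of its change in bond order at the transition state of the substituted carbon at ketene carbon path, and C10-C6 stands at 32% of its change in bond order. I turn to the substituted carbon at acyl oxygen path: O3-C6 stands at 11% of its change in bond order at the transition state of the substituted carbon at acyl oxygen path, and C10-C8 stands at 37% of its change in bond order. C10-C8 is further along than O3-C6 at the transition state of the substituted carbon at acyl oxygen path.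

I set the two barriers side by side. The barrier in electronic energy above the separated molecules at ωB97M-V/def2-TZVP//B3LYP-D3(BJ)/def2-SVP in the gas phase of the substituted carbon at acyl oxygen path lies 5.2 kcal/mol below that of the substituted carbon at ketene carbon path. The substituted carbon at acyl oxygen path is favoured over the substituted carbon at ketene carbon path, of the paths computed.

What sets the two transition states apart? I look at O3. The charge on O3 at the transition state of the substituted carbon at ketene carbon path, -0.44 e, is more positive than that at the transition state of the substituted carbon at acyl oxygen path, -0.48 e. C10 comes next: the charge on C10 at the transition state of the substituted carbon at ketene carbon path, 0.43 e, and that at the transition state of the substituted carbon at acyl oxygen path, 0.42 e, are about the same. Then I look at the alkyne carbons. One path has C8 with a charge of -0.06 e at the transition state of the substituted carbon at ketene carbon path and C6 with a charge of -0.07 e. The other path has C6 with a charge of 0.16 e at the transition state of the substituted carbon at acyl oxygen path and C8 with a charge of -0.26 e.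

I go on to the products. The reaction energy in electronic energy between the separate, relaxed molecules of the two sides at ωB97M-V/def2-TZVP//B3LYP-D3(BJ)/def2-SVP in the gas phase on the substituted carbon at acyl oxygen path, -57.7 kcal/mol, is lower than that on the substituted carbon at ketene carbon path, -55.7 kcal/mol. I check the barriers once more: the barrier in electronic energy above the separated molecules at B3LYP-D3(BJ)/def2-SVP in the gas phase on the substituted carbon at acyl oxygen path, 11.9 kcal/mol, is lower than that on the substituted carbon at ketene carbon path, 16.3 kcal/mol.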